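`[CH3:8][OH:7].FC[CH:1]=[O:6]>>[CH2:8]=[O:7].FC[CH2:1][OH:6]`

`[CH3:8][OH:7].Fc1cccc(C[CH:1]=[O:6])c1>>[CH2:8]=[O:7].Fc1cccc(C[CH2:1][OH:6])c1`

The two reactions drawn here belong to one class: read from left to right, each is an uncatalysed transfer of two hydrogens from an alcohol to a carbonyl group.

The single change between the two structures is the group on the methylene carbon of the aldehyde: the fluoro member carries a fluorine atom there, the 3-fluorophenyl member a benzene ring joined to that carbon, with its own fluorine at the meta position. This methylene carbon is bonded to the carbonyl carbon C1 and keeps all its bonds, and the changed group therefore stands next to a reacting atom, on no reacting atom itself. The alcohol in both members is methanol, with the methyl carbon C8 and the hydroxyl oxygen O7, which bears H7. The aldehyde carbon C1 is double-bonded to O6. Two bonds form and two break, alike in both members: H8-C8 breaks and H8-C1 forms, carrying H8 from carbon to carbon; O7-H7 breaks and H7-O6 forms, carrying H7 from oxygen to oxygen. C8-O7 rises to a double bond, and C1-O6 drops to a single bond. Methanol becomes formaldehyde. The aldehyde becomes a primary alcohol: a fluoroethanol in the fluoro member, an ethanol bearing the 3-fluorophenyl ring in the 3-fluorophenyl member.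

No lower barrier is named where the two lie within 1.0 kcal/mol; all barriers here are electronic energies from one level, B3LYP-D3(BJ)/def2-SVP; one set of geometries, from the gas phase, serves both media; either member's barrier starts from the separated molecules.

The fluoro member comes to a barrier of 19.6 kcal/mol in the gas phase, the 3-fluorophenyl member to one of 21.0 kcal/mol; the gap is 1.4 kcal/mol, and the lower barrier is the fluoro member's.

The fluoro member's barrier stands at 20.9 kcal/mol and the 3-fluorophenyl member's at 22.2 kcal/mol in a conductor-like polarizable continuum model of toluene; the gap is 1.3 kcal/mol, and the lower barrier is the fluoro member's.

The change from the gas phase to the conductor-like model of toluene moves the fluoro member's barrier by +1.3 kcal/mol and the 3-fluorophenyl member's by +1.2 kcal/mol: the gap (the 3-fluorophenyl member's barrier less the fluoro member's) goes from +1.4 kcal/mol to +1.3 kcal/mol and so moves by 0.1 kcal/mol.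

Across 251 counted pairs of 227 reactions in this class, a barrier's move has a median size of 1.4 kcal/mol, a gap's move one of 0.2 kcal/mol, and eight of ten gaps move by no more than 0.5 kcal/mol; where the gap is called in the gas phase, in 135 pairs, the order holds in the conductor-like model of toluene in 120, turns in none and is too close to call in 15; this pair is one of those counted.

Where a further pair of the class comes in, the estimate of the gap in the conductor-like model of toluene is the gap in the gas phase, to within 0.5 kcal/mol in eight cases of ten; a single barrier is another matter: its median move, 1.4 kcal/mol, is at least twice the gap's, 0.2 kcal/mol; the 0.5 kcal/mol comes from the spread of the gaps' moves and says nothing of the error of the continuum model.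

This pair's gap moves by 0.1 kcal/mol, within the allowance of 0.5 kcal/mol; the fluoro member has the lower barrier in the gas phase and in the conductor-like model of toluene alike: the order holds.

How often such an estimate holds was counted on some computed cases of the class; for further cases it may hold less often.

With the geometries unchanged, a better level, ωB97M-V/def2-TZVP, gives gas-phase barriers of 29.0 kcal/mol for the fluoro member and 29.7 kcal/mol for the 3-fluorophenyl member.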